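Start with what the forecaster could see, and what was hidden. It had the two drawn structures, `C/[CH:3]=[C:8](/O)[N:6](O)[C:7](N)=O` and `C[C@H:3]([C:7](N)=O)/[C:8](O)=[N:6]/O`, the list of bonds that change, and the method. It had no energy, no length and no bond order from the calculation.

What do the drawings tell you? C7 is the carbonyl carbon that carries the amino group, and in the reactant it is attached to N6. In the product it is attached to C3. C7-C3 forms and N6-C7 breaks. Between them lies C8, which bears a hydroxyl group. C8-C3 drops to a single bond, and N6-C8 rises to a double bond. Count the reacting atoms with me: N6, C8, C3 and C7 make a ring of four atoms.

How did the forecaster argue from there? The forecaster reasoned that a shift through such a ring would be costly. It thought that a carbonyl carbon would migrate more readily than a plain alkyl group, since that carbon could take up electron density from C3. The forecaster argued that the two hydroxyl groups should make C3 nucleophilic toward C7. It thought that the amino group on C7 would work the other way, and, mistakenly, that it would stiffen the link to N6; in fact that group competes with N6 for donation into the carbonyl, which lowers the link's double-bond character. For the geometry, the forecaster expected N6-C7 to be stretched beyond a normal single bond and C7-C3 to be the longer of the two contacts. The forecaster assumed that the step would release some energy, and it concluded that the saddle point should lie midway between the two ends.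

Now we turn to the calculation, and we begin with geometry. Take the new bond. The optimised saddle point has a C7-C3 distance of 2.10 Å at the transition state, on the way to a C7-C3 distance of 1.54 Å at the product end of the path. The blind forecast of 2.10 Å for C7-C3 at the transition state is exactly the calculated value and counts as a hit. And the bond to nitrogen? It begins with an N6-C7 distance of 1.41 Å at the reactant end of the path, and the saddle point shows an N6-C7 distance of 1.56 Å at the transition state. On this second length, the forecast of 1.92 Å for N6-C7 is 0.36 Å longer than the calculated value.

How far have the bonds come in terms of bond order? A word on definitions: the charges are IAO charges and the bond orders are of Wiberg's kind, in the IAO basis. By that count, C7-C3 has covered 45% of the way to its product bond order at the transition state, and N6-C7 has covered 31% of the way to its product bond order. Around the rest of the ring you find an N6-C8 bond order of 1.49 and a C8-C3 bond order of 1.09. You can also note that on average the two forming and breaking bonds stand at 38% of their change in bond order. That brings you to the place of the saddle point on the path: the blind forecast that the transition state would be central does not hold: the saddle point is early.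

One more feature of the path before the energies: the path has a single stage.

How high is the climb? You need the convention: unless something else is named, an energy here is an electronic energy at B3LYP-D3(BJ)/def2-SVP in the gas phase, and a barrier is counted from the minimum at the reactant end of the path. Between the two minima the calculation finds a -12.0 kcal/mol reaction energy in electronic energy between the minima at the two ends of the path at B3LYP-D3(BJ)/def2-SVP in the gas phase. To reach the saddle point the molecule has to pay a 53.5 kcal/mol barrier in electronic energy above the minimum at the reactant end of the path at B3LYP-D3(BJ)/def2-SVP in the gas phase. The blind forecast of 39.0 kcal/mol for the barrier in electronic energy above the minimum at the reactant end of the path at B3LYP-D3(BJ)/def2-SVP in the gas phase lies 14.5 kcal/mol under the calculated value.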